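Look at what sits on the reacting atoms before anything else. The nitrone `CC/[CH:2]=[N+:8](/C)[O-:7]` has an ethyl group and one hydrogen on C2, a methyl group on N8, and O7 bound to N8 with the negative charge drawn on it. N8 carries the positive charge and is joined to C2 by a double bond. In the alkene `N#C/[CH:9]=[CH:3]/C#N`, C9 and C3 each carry one hydrogen and one cyano group, and the two cyano groups are drawn trans across C9-C3. The two alkene carbons bear the same groups; only the labels C9 and C3 tell them apart.

Now join them up. Drawn in full for path 2, the reaction is `CC/[CH:2]=[N+:8](/C)[O-:7].N#C/[CH:9]=[CH:3]/C#N>>CC[C@H:2]1[N:8](C)[O:7][C@H:3](C#N)[C@H:9]1C#N`. Two bonds form, C2-C9 and O7-C3, and the product is a five-membered ring made of C2, N8, O7, C3 and C9. In that ring C2-N8 drops to a single bond and C9-C3 drops to a single bond. The ethyl group stays on C2, the methyl group stays on N8, and each cyano group stays on its own carbon, now part of the ring.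

Where, then, is the fork? Both paths make the same two bonds between the same atoms. Connectivity cannot tell them apart. Path 2 leads to `CC[C@@H:2]1[C@H:9](C#N)[C@@H:3](C#N)[O:7][N:8]1C` and path 1 leads to `CC[C@@H:2]1[C@@H:9](C#N)[C@H:3](C#N)[O:7][N:8]1C`. Lay the two drawings side by side: C2 is drawn alike, while C3 and C9 are both inverted. The two products are diastereomers.

The forecaster reasoned that the choice would rest on how groups meet near the two forming bonds. It thought that contacts across C2-C9 would count for more than contacts across O7-C3. The forecaster mistakenly pictured path 1 with the cyano group on C9 on the same side as the ethyl group on C2, though the two are trans in that path's drawn product, and so it expected that cyano group to stand almost eclipsed with the ethyl chain. The forecaster, again mistakenly, pictured path 2 with that cyano group over the hydrogen on C2, though that group is cis to the ethyl group in that path's drawn product, and from this mistaken picture it thought that the cyano group on C3 would meet the ethyl group only remotely across the ring. The forecaster expected that path 2 would have the lower barrier by a definite gap.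

The setting, unless another is named: electronic energy, ωB97M-V/def2-TZVP//B3LYP-D3(BJ)/def2-SVP, the gas phase, with a barrier measured from the separated molecules. The blind forecast that path 2 would have the lower barrier does not hold: the barrier in electronic energy above the separated molecules at ωB97M-V/def2-TZVP//B3LYP-D3(BJ)/def2-SVP in the gas phase on path 1, 5.2 kcal/mol, is lower than that on path 2, 7.2 kcal/mol. As for the size of the gap, the blind forecast of 1.2 kcal/mol for the gap by which path 2 would lie below the other, both barriers taken in electronic energy above the separated molecules at ωB97M-V/def2-TZVP//B3LYP-D3(BJ)/def2-SVP in the gas phase, came out 3.2 kcal/mol too large. Path 1 is favoured over path 2, of the paths computed, and the barrier in electronic energy above the separated molecules at ωB97M-V/def2-TZVP//B3LYP-D3(BJ)/def2-SVP in the gas phase of path 1 lies 2.0 kcal/mol below that of path 2.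

Next, the transition states from the inside. The charges are IAO charges and the bond orders are of Wiberg's kind, in the IAO basis, at B3LYP-D3(BJ)/def2-SVP. At each one the reacting atoms form a ring of five atoms, the same C2, N8, O7, C3 and C9 that make up the product ring. Two questions are worth asking of that ring: where it stands on the road from reactants to product, and how evenly the two new bonds are being made. On position along the road, the transition state is central in both paths. Path 2 shows a synchronicity of 0.99 at the transition state of path 2, and path 1 shows a synchronicity of 0.94 at the transition state of path 1. For the pair of new bonds on path 2, C2-C9 and O7-C3 are about equally far along at the transition state of path 2. Set side by side, the two paths are about the same in the mean share of their change in bond order that the two forming bonds have made, the charge on C2, the charge on O7, the charge on C9 and the charge on C3, all at the transition state.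

Now the products at the end of each path. The reaction energy in electronic energy between the separate, relaxed molecules of the two sides at ωB97M-V/def2-TZVP//B3LYP-D3(BJ)/def2-SVP in the gas phase on path 2, -29.6 kcal/mol, is higher than that on path 1, -31.1 kcal/mol. For the method behind the geometries, the barrier in electronic energy above the separated molecules at B3LYP-D3(BJ)/def2-SVP in the gas phase on path 2, 2.7 kcal/mol, is higher than that on path 1, 1.2 kcal/mol.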